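`C=[C:9]([C:7](C)=O)/[C:6](N)=[N:5]/C`

Let us start with what is on the board. Both paths begin from `C=[C:9](C(C)=O)/[C:6](N)=[N:5]/C`. C9 is a vinyl carbon that carries a terminal methylene end, the acetyl group and the amidine carbon C6. C6 bears an amino group and is doubly bonded to N5, and N5 carries a methyl group. The acetyl carbon, which we call C7 on path 2, sits directly on C9.

Now the fork. On path 1 we write `C=[C:9](C(C)=O)/[C:6](N)=[N:5]/C>>C=[C:9](C(C)=O)[N:5](C)[C-:6]=[NH2+]`. C9-N5 forms and C6-C9 breaks, and the reacting atoms C9, C6 and N5 make a ring of three atoms at the transition state. C6 ends up with a formal negative charge next to a positively charged nitrogen, as drawn in `C=C(C(C)=O)N(C)[C-]=[NH2+]`. On path 2 we write `C=[C:9]([C:7](C)=O)/[C:6](N)=[N:5]/C>>C=[C:9]=[C:6](N)[N:5](C)[C:7](C)=O`. C7-N5 forms and C7-C9 breaks. C6-C9 rises to a double bond and C6-N5 drops to a single bond. Here C7, C9, C6 and N5 make a ring of four atoms at the transition state, and the product `C=[C:9]=[C:6](N)[N:5](C)[C:7](C)=O` has the acetyl group on nitrogen and two cumulated double bonds at C9.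

What would one say from the drawings alone? The forecaster reasoned that path 1 would leave C6 as a divalent carbon propped up only by its two nitrogen neighbours. It thought that making such a centre from a closed-shell amidine should be costly, and that the shift would also give up the conjugation between enone and amidine. For path 2 the forecaster pictured the lone pair on the imine nitrogen adding to the carbonyl carbon while the carbon-carbon bond stretches. It expected an amide-type bond to repay part of the price, though the allene and the tight ring should keep the barrier from being small. The forecaster expected that path 2 would come out ahead by a clear margin.

Before any energy goes on the board, the convention: what follows is electronic energy at ωB97M-V/def2-TZVP on geometries from B3LYP-D3(BJ)/def2-SVP in the gas phase wherever nothing else is named, with each barrier counted from the minimum at the reactant end of the path. On the ranking, the blind forecast that path 2 would have the lower barrier holds: the barrier in electronic energy above the minimum at the reactant end of the path at ωB97M-V/def2-TZVP//B3LYP-D3(BJ)/def2-SVP in the gas phase on path 1, 69.5 kcal/mol, is higher than that on path 2, 45.1 kcal/mol. As to the size of the separation, the blind forecast of 22.0 kcal/mol for the gap by which path 2 would lie below the other, both barriers taken in electronic energy above the minimum at the reactant end of the path at ωB97M-V/def2-TZVP//B3LYP-D3(BJ)/def2-SVP in the gas phase, came out 2.4 kcal/mol too small.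

We write the difference between the two saddle points under the drawings: the barrier in electronic energy above the minimum at the reactant end of the path at ωB97M-V/def2-TZVP//B3LYP-D3(BJ)/def2-SVP in the gas phase of path 2 lies 24.4 kcal/mol below that of path 1. In the calculation, path 2 is favoured over path 1, of the paths computed.

Next we ask what each end of the path looks like in energy. The computed minima tell us that the reaction energy in electronic energy between the minima at the two ends of the path at ωB97M-V/def2-TZVP//B3LYP-D3(BJ)/def2-SVP in the gas phase on path 2, 14.1 kcal/mol, is lower than that on path 1, 27.5 kcal/mol.

Now to the bonds at the two saddle points, and a word on the measure we use: the bond orders are of Wiberg's kind, in the IAO basis, at B3LYP-D3(BJ)/def2-SVP. For the three-membered arrangement, C9-N5 has covered 56% of the way to its product bond order at the transition state of path 1, while C6-C9 has covered 28% of the way to its product bond order. We note that at the transition state of path 1, C9-N5 is further along than C6-C9, and that the transition state of path 1 is central. For the four-membered arrangement, C7-N5 has covered 67% of the way to its product bond order at the transition state of path 2, and C7-C9 has covered 57% of the way to its product bond order. There the transition state of path 2 is late. On how evenly the bonds move, the synchronicity at the transition state of path 2, 0.92, is larger than that at the transition state of path 1, 0.67. Side by side, the mean share of their change in bond order that the two forming and breaking bonds have made at the transition state of path 1, 42%, is smaller than that at the transition state of path 2, 62%.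

How does the mean share of bond change at the transition state go with the barrier in this pair?

In this pair the lower barrier in electronic energy above the minimum at the reactant end of the path at ωB97M-V/def2-TZVP//B3LYP-D3(BJ)/def2-SVP in the gas phase goes with the larger mean share of their change in bond order that the two forming and breaking bonds have made at the transition state.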